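Notes to self, starting with the drawn structures. `[CH2:2]=[N+:1](C)[N-:9]C(=O)OC` and `[CH2:2]=[N+:1](C)[N-:9]C(=O)C(F)(F)F` share one skeleton: N1 carries a methyl group and the methylene end C2, while N9 carries the acyl group. Each meets `[CH:8]#[C:7]Br`, with bromine on C7 and hydrogen on C8. C2-C8 forms and N9-C7 forms. C2-N1 drops to a single bond, and the triple bond C8-C7 drops to a double bond. The products, `COC(=O)N1C(Br)=CCN1C` and `CN1CC=C(Br)N1C(=O)C(F)(F)F`, each contain a five-membered ring.

The one change is the group on the carbonyl carbon attached to N9: methoxy in one member, trifluoromethyl in the other. That group stands two bonds away from N9, an atom that takes on a new bond, and it touches none of the other reacting atoms.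

From the structures one would expect N9 to carry the donor character. The acyl group should draw the negative charge of N9 into its carbonyl. In the methoxy member the oxygen should push electron density back and blunt that pull. The forecaster reasoned that the trifluoromethyl carbonyl would pull more strongly with no donor oxygen to compensate. Its ground state should be more stabilized and its donor orbital should lie lower. N9 should then be a poorer nucleophile toward C7. The forecaster judged that the alkyne would be unable to make up for that loss through the reverse orbital pairing. The forecaster expected the methoxy member to have the lower barrier and guessed a size for the gap.

What follows is electronic energy at ωB97M-V/def2-TZVP on geometries from B3LYP-D3(BJ)/def2-SVP in the gas phase wherever nothing else is named, with each barrier counted from the separated molecules. The blind forecast that the methoxy member would have the lower barrier holds: the barrier in electronic energy above the separated molecules at ωB97M-V/def2-TZVP//B3LYP-D3(BJ)/def2-SVP in the gas phase for the trifluoromethyl member, 12.7 kcal/mol, is higher than that for the methoxy member, 9.5 kcal/mol. On the size of the gap, the blind forecast of 2.5 kcal/mol for the gap by which the methoxy member would lie below the other, both barriers taken in electronic energy above the separated molecules at ωB97M-V/def2-TZVP//B3LYP-D3(BJ)/def2-SVP in the gas phase, came out 0.7 kcal/mol too small, which counts as a hit. Going from one member to the other, the barrier in electronic energy above the separated molecules at ωB97M-V/def2-TZVP//B3LYP-D3(BJ)/def2-SVP in the gas phase of the trifluoromethyl member lies 3.2 kcal/mol above that of the methoxy member.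

Now the transition states. The varied group stands on the carbonyl carbon attached to N9. The next bond to ask about is N9-C7. N9-C7 at the transition state of the trifluoromethyl member, 2.59 Å, is longer than that bond at the transition state of the methoxy member, 2.47 Å. Bond orders come in here: bond orders are Wiberg bond orders in the IAO basis, at B3LYP-D3(BJ)/def2-SVP. The share of its change in bond order that N9-C7 has made at the transition state of the methoxy member, 17%, and that at the transition state of the trifluoromethyl member, 15%, are about the same.

Then C2-C8, the other new bond. C2-C8 at the transition state of the methoxy member, 2.23 Å, is longer than that bond at the transition state of the trifluoromethyl member, 2.12 Å. The share of its change in bond order that C2-C8 has made at the transition state of the trifluoromethyl member, 36%, is larger than that at the transition state of the methoxy member, 30%. Inside the trifluoromethyl member, at the transition state of the trifluoromethyl member, C2-C8 is further along than N9-C7. For the position on the path, the transition state is early in both members.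

At the product end, the reaction energy in electronic energy between the separate, relaxed molecules of the two sides at ωB97M-V/def2-TZVP//B3LYP-D3(BJ)/def2-SVP in the gas phase for the trifluoromethyl member, -60.3 kcal/mol, is higher than that for the methoxy member, -64.1 kcal/mol. The barrier in electronic energy above the separated molecules at B3LYP-D3(BJ)/def2-SVP in the gas phase for the methoxy member, 5.1 kcal/mol, is lower than that for the trifluoromethyl member, 7.3 kcal/mol.

And the N9-C7 distance at the transition state: does it go along with the barrier in this pair?

In this pair the lower barrier in electronic energy above the separated molecules at ωB97M-V/def2-TZVP//B3LYP-D3(BJ)/def2-SVP in the gas phase goes with the shorter N9-C7 distance at the transition state.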